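I start with the drawing. Here is the cyanomethyl member as a reaction: `C[C:2]#[N+:9][S-:6].C[C:5](C)=[CH:1]CC#N>>C[C:2]1=[N:9][S:6][C:5](C)(C)[C@@H:1]1CC#N`. The nitrile sulfide is `C[C:2]#[N+:9][S-:6]`, and the alkene is `C[C:5](C)=[CH:1]CC#N`. C1 carries one hydrogen and the cyanomethyl group. C5 carries two methyl groups. I read two bonds to make: C2-C1 forms and S6-C5 forms. Carbon C2 goes to C1. Sulfur S6 goes to C5.

Now the second member. Its alkene is `C[C:5](C)=[CH:1]OC(F)(F)F`. The nitrile sulfide stays. C5 stays as it was. The group on C1 differs: a trifluoromethoxy group, bonded through its oxygen, stands where the cyanomethyl group stood, bonded through its methylene carbon. The change sits on an atom that gains a bond.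

Before any number, I take the forecaster's line. The forecaster reasoned that the cyanomethyl group would leave the double bond close to a plain alkene. It reasoned that the trifluoromethoxy oxygen would conjugate with the double bond and push electron density toward C5. The forecaster judged that this polarity would be mismatched with sulfur going to C5 and C2 going to C1. It expected that the trifluoromethyl group would weaken the donation without making the group a good acceptor. It expected a further cost from lost conjugation as C1 turned pyramidal. The forecaster expected the cyanomethyl member to have the lower barrier and guessed a size for the gap.

Unless something else is named, an energy here is an electronic energy at ωB97M-V/def2-TZVP on geometries from B3LYP-D3(BJ)/def2-SVP in the gas phase, and a barrier is counted from the separated molecules. The blind forecast that the cyanomethyl member would have the lower barrier holds: the barrier in electronic energy above the separated molecules at ωB97M-V/def2-TZVP//B3LYP-D3(BJ)/def2-SVP in the gas phase for the trifluoromethoxy member, 12.7 kcal/mol, is higher than that for the cyanomethyl member, 10.9 kcal/mol. On the size of the gap, the blind forecast of 2.5 kcal/mol for the gap by which the cyanomethyl member would lie below the other, both barriers taken in electronic energy above the separated molecules at ωB97M-V/def2-TZVP//B3LYP-D3(BJ)/def2-SVP in the gas phase, came out 0.7 kcal/mol too large, which counts as a hit. I commit to the difference itself: the barrier in electronic energy above the separated molecules at ωB97M-V/def2-TZVP//B3LYP-D3(BJ)/def2-SVP in the gas phase of the trifluoromethoxy member lies 1.8 kcal/mol above that of the cyanomethyl member.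

Next I look at each transition state. I start at C1, where the group sits. C2-C1 at the transition state of the trifluoromethoxy member, 2.19 Å, is shorter than that bond at the transition state of the cyanomethyl member, 2.23 Å. I move to the other end, at C5. S6-C5 at the transition state of the trifluoromethoxy member, 2.78 Å, is longer than that bond at the transition state of the cyanomethyl member, 2.73 Å.

Now, how far have the bonds come? Bond orders are Wiberg bond orders in the IAO basis, at B3LYP-D3(BJ)/def2-SVP. The two members are about the same in the mean share of their change in bond order that the two forming bonds have made and the synchronicity, all at the transition state. As to the place on the path, the transition state is early in both members.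

Where does the step end? The reaction energy in electronic energy between the separate, relaxed molecules of the two sides at ωB97M-V/def2-TZVP//B3LYP-D3(BJ)/def2-SVP in the gas phase for the cyanomethyl member, -48.9 kcal/mol, and that for the trifluoromethoxy member, -48.1 kcal/mol, are about the same.

One last check on the barriers. The barrier in electronic energy above the separated molecules at B3LYP-D3(BJ)/def2-SVP in the gas phase for the trifluoromethoxy member, 7.7 kcal/mol, is higher than that for the cyanomethyl member, 5.7 kcal/mol.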